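I start where the forecaster started. The forecaster could see the two structures, the bonds that change, the level and the medium. It could see no number from the calculation, neither an energy nor a length nor a charge.

So I begin with the drawing. The step as drawn is `Cl[C:6]([CH:3]=[CH2:2])=[CH2:5].FC[CH:7]=[O:1]>>FC[C@@H:7]1[CH2:5][C:6](Cl)=[CH:3][CH2:2][O:1]1`. The step drawn here, read from left to right, is a hetero-Diels-Alder reaction of a diene with a heterodienophile. Partner A is `[CH2:2]=[CH:3][C:6](=[CH2:5])Cl`, which bears C2, C3, C5 and C6, and partner B is `[O:1]=[CH:7]CF`, which bears O1 and C7.

I read the atoms one by one. C2, C3, C6 and C5 run in a chain, and the chlorine stands on C6. C7 and O1 make up the carbonyl, and C7 bears the fluoromethyl group. Two bonds form, and I name them. C5-C7 forms. C2-O1 forms. The chain and the carbonyl are joined at both ends, so a ring of six atoms closes. C6-C3 rises to a double bond. C5-C6 drops to a single bond. C3-C2 drops to a single bond. C7-O1 drops to a single bond. That much is safe from the drawing alone.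

Now the forecaster's line of thought. The forecaster reasoned that the carbonyl double bond would be strong. It reasoned that the orbital match with the diene would be poor. It thought the fluoromethyl group would help somewhat. It thought the chlorine would do little. The forecaster guessed one figure for the barrier from all this.

Then it turned to the two forming bonds. The forecaster reasoned that C7 would be the electrophilic centre and C5 the electron-rich end. It expected C5-C7 to be the shorter forming bond. The forecaster pictured O1 still far from C2. It guessed a length for each of the two.

One question remained, the look of the transition state. The forecaster reasoned that the forming bonds would still be long there. It reasoned that the carbonyl bond would be only partly stretched. It assumed the step would release energy. It concluded that the transition state should be central.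

Now I open the calculation and take one item at a time, lengths before energies. The path runs in one stage. The transition state is the exo one, and it has a single imaginary frequency of 540i cm-1.

I begin with the carbon-carbon bond. The optimised structure has C5-C7 measuring 2.01 Å at the transition state. The forecast of 2.05 Å for C5-C7 was 0.04 Å too long, which counts as a hit.

The carbon-oxygen bond comes next. Here I read C2-O1 measuring 2.10 Å. The forecast of 2.45 Å for C2-O1 was 0.35 Å too long.

Where do these two bonds end up? The product has C5-C7 measuring 1.53 Å at the product end of the path and C2-O1 measuring 1.41 Å.

Distances done, I turn to bonding. Charges are IAO charges and bond orders are Wiberg bond orders in the IAO basis, at B3LYP-D3(BJ)/def2-SVP. At the saddle point I find C5-C7 with a bond order of 0.47 at the transition state and C2-O1 with a bond order of 0.31. The chain carries C6-C3 with a bond order of 1.36, C5-C6 with a bond order of 1.39 and C3-C2 with a bond order of 1.52. The carbonyl stands with C7-O1 with a bond order of 1.45.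

How far has each forming bond come? C5-C7 has covered 48% of the way to its product bond order, and C2-O1 has covered 32% of the way to its product bond order. On average the two forming bonds stand at 40% of their change in bond order. The blind forecast that the transition state would be central does not hold: the transition state is early. At the transition state, C2-O1 is less advanced than C5-C7.

Next I look at the motion across the saddle. Of the stretching of the two forming bonds in the imaginary mode, C5-C7 makes up 70%. Of the stretching of the two forming bonds in the imaginary mode, C2-O1 makes up 30%.

Which way does charge move between the partners? Partner A has given up 0.23 e of charge at the transition state, and partner B has taken up 0.23 e of charge at the transition state.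

And the frontier orbitals? I note the HOMO of partner A at -6.7 eV at B3LYP-D3(BJ)/def2-SVP and the LUMO of partner B at -1.3 eV at B3LYP-D3(BJ)/def2-SVP. The gap from the HOMO of partner B to the LUMO of partner A at B3LYP-D3(BJ)/def2-SVP, 6.2 eV, is larger than the gap from the HOMO of partner A to the LUMO of partner B at B3LYP-D3(BJ)/def2-SVP, 5.4 eV.

I have kept the energies for the end. Unless something else is named, an energy here is an electronic energy at ωB97M-V/def2-TZVP on geometries from B3LYP-D3(BJ)/def2-SVP in the gas phase and a barrier is counted from the separated molecules. The two ends of the step come up front, and there I get a -30.8 kcal/mol reaction energy at ωB97M-V/def2-TZVP//B3LYP-D3(BJ)/def2-SVP in the gas phase, in electronic energy, between the separate, relaxed molecules of the two sides.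

Next is the price of reaching the saddle point. The 24.3 kcal/mol of electronic energy to distort partner A, the 14.2 kcal/mol of electronic energy to distort partner B and the electronic interaction energy of -21.5 kcal/mol between them add up to the barrier of 17.0 kcal/mol in electronic energy above the separated molecules at B3LYP-D3(BJ)/def2-SVP in the gas phase.

One number remains, the climb itself. It comes out as a 22.9 kcal/mol barrier at ωB97M-V/def2-TZVP//B3LYP-D3(BJ)/def2-SVP in the gas phase, in electronic energy, above the separated molecules. The blind forecast of 29.0 kcal/mol for the barrier in electronic energy above the separated molecules at ωB97M-V/def2-TZVP//B3LYP-D3(BJ)/def2-SVP in the gas phase was 6.1 kcal/mol too high.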